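The step is drawn as `FC(F)(F)c1cccc(/[CH:8]=[CH:1]\[CH2:2][O:4][C:3]#[N:6])c1>>FC(F)(F)c1cccc([C@@H:8]([N:6]=[C:3]=[O:4])[CH:1]=[CH2:2])c1`. On the left, the methylene carbon C2 carries O4, O4 is bonded to C3, and C3 is triply bonded to N6. C2 is joined to C1, and C1 is double-bonded to C8 in a cis alkene. C8 carries an aryl ring with a trifluoromethyl group in the meta position. On the right, N6 sits on C8, C3 joins N6 and O4 through two double bonds, and C1 and C2 make a terminal alkene. Reading across, N6-C8 forms and O4-C2 breaks. C1-C8 drops to a single bond, C2-C1 rises to a double bond, C3-O4 rises to a double bond and N6-C3 drops to a double bond. At the transition state the reacting atoms form a ring of six atoms. The step drawn here, read from left to right, is a [3,3]-sigmatropic rearrangement of an allylic cyanate or thiocyanate to an isocyanate or isothiocyanate.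

From the structures alone, the forecaster reasoned that the cyanate was a high-energy isomer of the isocyanate. It expected that preference to carry the reaction strongly downhill. The forecaster argued that C8 would lose its conjugation with the aryl ring, and that this would cost some exothermicity. For the climb, the forecaster pictured an early transition state. It thought the nucleophilic lone pair on N6 should help the new bond to C8. Bond formation at the benzylic C8 was thought to be a bit slower than at an unsubstituted terminus, and the cis alkene might raise the barrier slightly.

For the energies that follow, unless something else is named, barriers are counted from the reactant at its lowest located minimum and given in electronic energy, in the gas phase, at ωB97M-V/def2-TZVP//B3LYP-D3(BJ)/def2-SVP. The calculation gives an 18.4 kcal/mol barrier above the reactant at its lowest located minimum, in electronic energy at ωB97M-V/def2-TZVP//B3LYP-D3(BJ)/def2-SVP in the gas phase. As for the climb, the blind forecast of 22.0 kcal/mol for the barrier in electronic energy above the reactant at its lowest located minimum at ωB97M-V/def2-TZVP//B3LYP-D3(BJ)/def2-SVP in the gas phase lies 3.6 kcal/mol over the calculated value.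

The same saddle point can be read at several levels of theory. On the geometries optimised at B3LYP-D3(BJ)/def2-SVP, the saddle point's and those of the minima on both sides, the barrier in electronic energy above the reactant at its lowest located minimum in the gas phase comes to 14.4 kcal/mol at B3LYP-D3(BJ)/def2-SVP, 20.8 kcal/mol at M06-2X/6-311+G(d,p), 17.8 kcal/mol at PBE0-D3(BJ)/def2-SVP, 17.9 kcal/mol at ωB97X-D/6-311+G(d,p) and 18.4 kcal/mol at ωB97M-V/def2-TZVP. Each of these can then be set against the level that supplied the geometries. With B3LYP-D3(BJ)/def2-SVP as the reference, PBE0-D3(BJ)/def2-SVP//B3LYP-D3(BJ)/def2-SVP gives a barrier, counted from the reactant at its lowest located minimum, that is 3.4 kcal/mol higher, in electronic energy in the gas phase. Next, with B3LYP-D3(BJ)/def2-SVP as the reference, ωB97X-D/6-311+G(d,p)//B3LYP-D3(BJ)/def2-SVP gives a barrier, counted from the reactant at its lowest located minimum, that is 3.5 kcal/mol higher, in electronic energy in the gas phase. Finally, with B3LYP-D3(BJ)/def2-SVP as the reference, M06-2X/6-311+G(d,p)//B3LYP-D3(BJ)/def2-SVP gives a barrier, counted from the reactant at its lowest located minimum, that is 6.4 kcal/mol higher, in electronic energy in the gas phase.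

What remains is where the step leads. The path has a -25.7 kcal/mol reaction energy between the minima at the two ends of the path, in electronic energy at ωB97M-V/def2-TZVP//B3LYP-D3(BJ)/def2-SVP in the gas phase. It also has a -28.4 kcal/mol reaction energy between the minima at the two ends of the path, in electronic energy at B3LYP-D3(BJ)/def2-SVP in the gas phase. The two species show a -26.2 kcal/mol reaction energy between the reactant and the product, each at its lowest located minimum, in electronic energy at ωB97M-V/def2-TZVP//B3LYP-D3(BJ)/def2-SVP in the gas phase. The blind forecast of -21.0 kcal/mol for the reaction energy in electronic energy between the reactant and the product, each at its lowest located minimum at ωB97M-V/def2-TZVP//B3LYP-D3(BJ)/def2-SVP in the gas phase lies 5.2 kcal/mol over the calculated value.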